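The molecule `[CH:1]#[N+:5][S-:2]` is an open chain of three heavy atoms: C1 carries the one hydrogen, N5 stands in the middle with a formal positive charge, and S2 stands at the other end with a formal negative charge. Its partner in the cyanomethyl member, `C[C:4](C)=[CH:8]CC#N`, is an alkene with a double bond between C4 and C8: C4 carries two methyl groups, and C8 carries one hydrogen and a cyanomethyl group. In the 2-furyl member, `C[C:4](C)=[CH:8]c1ccco1`, the double bond and the two methyl groups stay as drawn, and a 2-furyl ring takes the place of the cyanomethyl group on C8. The reaction as drawn is `[CH:1]#[N+:5][S-:2].C[C:4](C)=[CH:8]CC#N>>C[C:4]1(C)[CH:1]=[N:5][S:2][C@@H:8]1CC#N`, and `[CH:1]#[N+:5][S-:2].C[C:4](C)=[CH:8]c1ccco1>>C[C:4]1(C)[CH:1]=[N:5][S:2][C@H:8]1c1ccco1` is its counterpart. C1-C4 forms and S2-C8 forms in the same step. The ring of the product `CC1(C)C=NS[C@@H]1CC#N` has five atoms.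

The one change therefore sits directly on an atom that takes up a new bond, C8. The furan ring is attached straight to that atom, while the cyano group is separated from it by one saturated carbon.

The forecaster reasoned that the 2-furyl ring would be conjugated with the double bond and would raise its occupied frontier orbital. The forecaster argued that this ring would also delocalize charge developing at C8. In the forecaster's view the cyano group would act through the saturated carbon as an inductive acceptor and would offer no delocalization. The forecaster concluded that the 2-furyl member would have the lower barrier by a stated gap.

Unless something else is named, an energy here is an electronic energy at ωB97M-V/def2-TZVP on geometries from B3LYP-D3(BJ)/def2-SVP in the gas phase, and a barrier is counted from the separated molecules. On the order of the two members, the blind forecast that the 2-furyl member would have the lower barrier does not hold: the barrier in electronic energy above the separated molecules at ωB97M-V/def2-TZVP//B3LYP-D3(BJ)/def2-SVP in the gas phase for the cyanomethyl member, 10.6 kcal/mol, is lower than that for the 2-furyl member, 12.3 kcal/mol. The blind forecast of 2.0 kcal/mol for the gap by which the 2-furyl member would lie below the other, both barriers taken in electronic energy above the separated molecules at ωB97M-V/def2-TZVP//B3LYP-D3(BJ)/def2-SVP in the gas phase, came out 3.7 kcal/mol too large. From the cyanomethyl member to the 2-furyl member, the barrier in electronic energy above the separated molecules at ωB97M-V/def2-TZVP//B3LYP-D3(BJ)/def2-SVP in the gas phase of the 2-furyl member lies 1.7 kcal/mol above that of the cyanomethyl member. A second pair of barriers stands beside these: the barrier in electronic energy above the separated molecules at B3LYP-D3(BJ)/def2-SVP in the gas phase for the cyanomethyl member, 5.8 kcal/mol, and that for the 2-furyl member, 5.9 kcal/mol, are about the same.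

For the transition states, the bond orders are of Wiberg's kind, in the IAO basis and the charges are IAO charges, at B3LYP-D3(BJ)/def2-SVP. The transition state is early in both members. The group stands on C8, and the next bond to ask about is S2-C8. The share of its change in bond order that S2-C8 has made at the transition state of the 2-furyl member, 18%, is smaller than that at the transition state of the cyanomethyl member, 24%. The other forming bond is C1-C4, at the carbon with the two methyl groups, and the charges on the three carbon atoms belong beside it. The two members are about the same in the share of its change in bond order that C1-C4 has made, the charge on C1, the charge on C4 and the charge on C8, all at the transition state. Inside the 2-furyl member, at the transition state of the 2-furyl member, C1-C4 is further along than S2-C8. At the end of the step, the reaction energy in electronic energy between the separate, relaxed molecules of the two sides at ωB97M-V/def2-TZVP//B3LYP-D3(BJ)/def2-SVP in the gas phase for the cyanomethyl member, -52.1 kcal/mol, is lower than that for the 2-furyl member, -50.1 kcal/mol.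

That leaves the sulfur end of the chain, S2. The charge on S2 at the transition state of the cyanomethyl member, 0.01 e, is more positive than that at the transition state of the 2-furyl member, -0.04 e. Does the charge on S2 go along with the barrier here?

In this pair the lower barrier in electronic energy above the separated molecules at ωB97M-V/def2-TZVP//B3LYP-D3(BJ)/def2-SVP in the gas phase goes with the more positive charge on S2 at the transition state.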